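Three groups sit on the reacting atoms in `C/[N:2]=[C:4](\c1ccco1)[O:7][c:1]1ccccc1>>C[N:2]([C:4](c1ccco1)=[O:7])[c:1]1ccccc1`: a methyl group on N2, a furan ring on C4, and a phenyl ring joined through its carbon C1 to O7. As drawn, from left to right, this step is a Chapman rearrangement.

The reactant is a phenyl imidate. N2 has two neighbours, the methyl carbon and C4, and it is doubly bonded to C4. C4 has three neighbours: N2, O7 and the furan carbon next to the ring oxygen. O7 bridges C4 and C1. The six-membered phenyl ring bears nothing beyond O7, and its five other carbons each carry a hydrogen. The five-membered furan ring bears nothing beyond C4. No atom of the reactant carries a formal charge.

Four bonds between labelled atoms change in this step. C1-N2 forms. C1-O7 breaks. O7-C4 rises to a double bond. C4-N2 drops to a single bond. The methyl group stays on N2, the furan ring stays on C4, and no bond to hydrogen stands among the changes. The oxygen of the furan ring lies outside them as well, and the phenyl ring keeps all its ring bonds. Reactant and product hold the same atoms, so the two are isomers.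

The product is a tertiary amide: C4 is now a carbonyl carbon with O7 as its oxygen, and N2 bears the methyl group, the phenyl ring and C4.

Counted from the reactant at its lowest located minimum; in this class one molecule passes through the saddle point; all at B3LYP-D3(BJ)/def2-SVP in the gas phase, the geometries and harmonic frequencies too. Vibrations keep half a quantum each even at absolute zero: the zero-point energy; its change on the way to the saddle point goes into the barrier. A correction of -1.7 kcal/mol leads from 40.2 kcal/mol in electronic energy to 38.5 kcal/mol with zero-point energy. 127 reactions counted for the class: a median correction of -1.7 kcal/mol, four in five between -1.9 kcal/mol and -1.4 kcal/mol. A margin of 0.3 kcal/mol around the electronic barrier less 1.7 kcal/mol took in at least four in five of these reactions: keep it for a further reaction. Here: 38.5 kcal/mol with the median correction, 38.5 kcal/mol by the calculation: 0.0 kcal/mol apart, inside the margin.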